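Where do the frontier orbitals of the two molecules lie? Partner A is `[CH:6]#[C:4]Cc1ccccc1F`, which bears C4 and C6, and partner B is `C[S:1][OH:8]`, which bears S1, H8 and O8. Partner A has the HOMO of partner A at -6.9 eV at B3LYP-D3(BJ)/def2-SVP and the LUMO of partner A at -0.6 eV at B3LYP-D3(BJ)/def2-SVP. Partner B has the HOMO of partner B at -6.1 eV at B3LYP-D3(BJ)/def2-SVP and the LUMO of partner B at -0.1 eV at B3LYP-D3(BJ)/def2-SVP.

Electrons can pass between the molecules along two pairings of a filled orbital with an empty one. Which pairing has the narrower gap? The gap from the HOMO of partner A to the LUMO of partner B at B3LYP-D3(BJ)/def2-SVP, 6.8 eV, is larger than the gap from the HOMO of partner B to the LUMO of partner A at B3LYP-D3(BJ)/def2-SVP, 5.5 eV.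

What has to happen between the two molecules? The whole step is drawn as `Fc1ccccc1C[C:4]#[CH:6].C[S:1][OH:8]>>C[S@:1]([C:4](Cc1ccccc1F)=[CH2:6])=[O:8]`. The step drawn here, read from left to right, is a syn addition of a sulfenic acid to an alkyne over five centres, giving the vinyl sulfoxide. C4 is the inner alkyne carbon and carries the methylene link to a benzene ring with a fluorine on the neighbouring ring position. C6 is the terminal alkyne carbon and holds its own hydrogen. S1 carries a methyl group and O8, and O8 carries H8. Two bonds form, C6-H8 and C4-S1, and one breaks, O8-H8. Sulfur and oxygen stay joined in the product. C6-C4 is drawn triple on the left and double on the right, and S1-O8 single on the left and double on the right.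

Do these changes come in separate stages or at one go? By bond order is meant the Wiberg bond order in the IAO basis, by charge the IAO charge, at B3LYP-D3(BJ)/def2-SVP. Along the path the bonds change in one stage.

What of the hydrogen in transit? H8 leaves O8 and lands on C6, so the two bonds to it form the pair to watch. Along the path O8-H8 and C6-H8 change together.

What does the saddle point look like? The optimised structure has C6-H8 at 1.46 Å and C4-S1 at 2.37 Å and O8-H8 at 1.15 Å at the transition state. The two new bonds end with C6-H8 measuring 1.09 Å at the product end of the path and C4-S1 measuring 1.83 Å. The breaking bond starts from O8-H8 measuring 0.97 Å at the reactant end of the path.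

How far along the path does that structure lie? The three forming and breaking bonds have made 40% of their change in bond order on average at the transition state, and the transition state is early. For the hydrogen's two bonds, at the transition state, O8-H8 and C6-H8 are about equally far along. And the two new bonds? The bond order of C6-H8 at the transition state, 0.36, and that of C4-S1, 0.38, are about the same.

Which partner gives electrons on the way to the saddle point? The sulfur shows 0.32 e on S1 at the reactant end of the path and 0.61 e on S1 at the transition state. The carbon that takes the hydrogen shows -0.25 e on C6 at the reactant end of the path and -0.36 e on C6 at the transition state.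

How high is the saddle point? The setting, unless another is named: electronic energy, ωB97M-V/def2-TZVP//B3LYP-D3(BJ)/def2-SVP, the gas phase; a barrier is measured from the complex of the two partners. The calculation arrives at a barrier of 18.9 kcal/mol at ωB97M-V/def2-TZVP//B3LYP-D3(BJ)/def2-SVP in the gas phase, in electronic energy, above the complex of the two partners.

Does a surrounding continuum shift that height? In the calculation, the barrier, counted from the complex of the two partners, moves by 0.3 kcal/mol, which counts as about the same, on the way from the gas phase into the SMD (solvation model based on density) continuum model of acetonitrile, at B3LYP-D3(BJ)/def2-SVP, in electronic energy.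

Where does the step end? The path closes with a -25.5 kcal/mol reaction energy at ωB97M-V/def2-TZVP//B3LYP-D3(BJ)/def2-SVP in the gas phase, in electronic energy, between the minima at the two ends of the path.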